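Methoxymethyl member: `[N-:5]=[N+:9]=[O:1].COC[CH:7]=[C:6](C)C>>COC[C@@H:7]1[O:1][N:9]=[N:5][C:6]1(C)C`

Ethyl member: `[N-:5]=[N+:9]=[O:1].CC[CH:7]=[C:6](C)C>>CC[C@H:7]1[O:1][N:9]=[N:5][C:6]1(C)C`

As drawn, from left to right, either reaction is a 1,3-dipolar cycloaddition of nitrous oxide to an alkene.

What stays the same in both: nitrous oxide is a chain of three atoms, N5, N9 and O1, with the formal negative charge on the terminal nitrogen N5 and the formal positive charge on the central nitrogen N9. The alkene partner has the same core each time: C6 carries two methyl groups, and C7 carries one hydrogen and the group that varies. Two bonds form, O1-C7 and N5-C6, so the oxygen end of the chain lands on C7 and the nitrogen end on C6. Nothing is drawn as breaking outright. C7-C6 drops to a single bond, and O1-N9 drops to a single bond.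

Now the one change. In the methoxymethyl member, the group on C7 is a methylene carrying a methoxy oxygen; in the ethyl member, it is a methylene carrying a methyl. Either way it sits directly on C7, an atom that gains a bond. The ether oxygen of the methoxymethyl group is two bonds from C7, and no bond inside either group changes.

Each product is a neutral five-membered ring, running C7, O1, N9, N5, C6 and back to C7, with a double bond between N9 and N5.

Both kinds of energy are computed on one set of geometries, optimised at B3LYP-D3(BJ)/def2-SVP, with the harmonic frequencies from there; no lower barrier is named where the two lie within 1.0 kcal/mol; for either member a barrier is the height above the separated molecules; all barriers here come from one level, B3LYP-D3(BJ)/def2-SVP, in the gas phase; 298.15 K and 1 atm, ideal gas, are the conditions of the free energies; at the saddle point the two molecules move as one: of two molecules' translation and rotation only one molecule's is left, and the free energy counts that loss where the electronic energy does not.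

In electronic energy the barrier is 23.5 kcal/mol for the methoxymethyl member and 22.5 kcal/mol for the ethyl member; the gap, 1.0 kcal/mol, is too close to call.

In free energy one finds a barrier of 36.1 kcal/mol for the methoxymethyl member and of 35.0 kcal/mol for the ethyl member: the two lie 1.1 kcal/mol apart, and the ethyl member has the lower barrier.

The methoxymethyl member's barrier moves by +12.6 kcal/mol from electronic energy to free energy, the ethyl member's by +12.5 kcal/mol; the gap between the two, counted as the ethyl member's barrier less the methoxymethyl member's, changes from -1.0 kcal/mol to -1.1 kcal/mol, by 0.1 kcal/mol.

Over 214 counted pairs, made of 201 reactions of this class, barriers move by 12.1 kcal/mol in the median, gaps by 0.3 kcal/mol, each taken without its sign; in eight of ten pairs the gap moves by 0.7 kcal/mol at most; among the 120 pairs with a called gap in electronic energy the order is the same in free energy for 103, the other way round for none and too close to call for 17; the count takes in this pair too.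

Should a further pair of this class come up, carry the gap over from electronic energy to free energy unchanged and allow 0.7 kcal/mol, which covers eight cases of ten; a barrier by itself moves by 12.1 kcal/mol in the median, at least twice as far as a gap (0.3 kcal/mol); the 0.7 kcal/mol comes from the spread of the gaps' moves and says nothing of the error of the harmonic treatment.

The gap of this pair moves by 0.1 kcal/mol, which lies within the 0.7 kcal/mol that covers eight cases of ten; too close to call in electronic energy, the pair's order is called in free energy: the ethyl member has the lower barrier.

How often such an estimate holds was counted on some computed cases of the class; for further cases it may hold less often.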